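`C[C:5]#[N+:7][CH2-:8].COC(=O)C[C:1](C)=[CH2:4]>>COC(=O)C[C@@:1]1(C)[C:5](C)=[N:7][CH2:8][CH2:4]1`

`C[C:5]#[N+:7][CH2-:8].C[C:1](Oc1ccccc1)=[CH2:4]>>C[C:5]1=[N:7][CH2:8][CH2:4][C@:1]1(C)Oc1ccccc1`

The two reactions shown share their class: either one, taken from left to right as drawn, is a 1,3-dipolar cycloaddition of a nitrile ylide to an alkene.

In both the (methoxycarbonyl)methyl member and the phenoxy member, the left-hand side holds the same nitrile ylide, `C[C:5]#[N+:7][CH2-:8]`, with a methyl group on C5, a formal positive charge on N7 and a formal negative charge on C8. Its partner on that side is an alkene whose double bond joins C1 to the methylene carbon C4. The right-hand side of each reaction is one neutral molecule with a five-membered ring, made up of C1, C5, N7, C8 and C4, in which C5 is doubly bonded to N7. Two new bonds stand there that the left-hand side lacks: C5-C1 forms and C8-C4 forms. C1-C4 drops to a single bond. The formal charges of the ylide are gone. The one group that is changed is a substituent on C1: the (methoxycarbonyl)methyl member carries a methylene carbon linked to a methyl ester there, and the phenoxy member carries an oxygen linked to a phenyl ring. In each member that group stands on C1 itself, an atom whose bonds change: an alkene carbon on the left-hand side, and a ring carbon next to C5 and C4 on the right-hand side.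

Lower means more negative or less positive, and a lower member is named only where the two differ by more than 1.0 kcal/mol; right-hand side less left-hand side, taken between the separate, relaxed molecules of the two sides: that is either member's reaction energy; reactants and products keep their gas-phase structures, and the solvent model is applied to these in a single-point calculation; neither the kind of energy nor the level changes: each number is an electronic reaction energy at B3LYP-D3(BJ)/def2-SVP. In the gas phase the reaction energy of the (methoxycarbonyl)methyl member is -71.1 kcal/mol and that of the phenoxy member -68.6 kcal/mol, so that the (methoxycarbonyl)methyl member lies 2.5 kcal/mol lower. The (methoxycarbonyl)methyl member's reaction energy in a conductor-like polarizable continuum model of acetonitrile amounts to -71.3 kcal/mol, the phenoxy member's to -68.2 kcal/mol: a difference of 3.1 kcal/mol, and the (methoxycarbonyl)methyl member lies lower. Run the phenoxy member's reaction forwards and the (methoxycarbonyl)methyl member's backwards, on paper: the energy of that exchange is the phenoxy member's reaction energy less the (methoxycarbonyl)methyl member's. Putting the conductor-like model of acetonitrile in place of the gas phase shifts the (methoxycarbonyl)methyl member's reaction energy by -0.2 kcal/mol and the phenoxy member's by +0.4 kcal/mol; the difference was +2.5 kcal/mol and becomes +3.1 kcal/mol: a change of 0.6 kcal/mol. The count for this class covers 328 pairs built from 315 reactions: the median sizes are 0.5 kcal/mol for the shift of a reaction energy and 0.4 kcal/mol for the change of a difference; in eight pairs out of ten the change stays at 0.7 kcal/mol or less; ranking is possible in the gas phase for 225 pairs: in the conductor-like model of acetonitrile the ranking comes out the same in 216, opposite in none, too close to call in 9; this pair was itself counted for the class. In the case of one more pair from this class, estimate the difference in the conductor-like model of acetonitrile by the one in the gas phase; eight times out of ten the two lie within 0.7 kcal/mol; the lower member stays the lower in 216 of 225 pairs that can be ranked; single reaction energies are shifted more, but less than twice as much: 0.5 kcal/mol against 0.4 kcal/mol in the median; whether the continuum model is right in itself, these counts do not say. For this pair the rule is off by 0.6 kcal/mol, a miss within the 0.7 kcal/mol that covers eight pairs in ten; in the gas phase as in the conductor-like model of acetonitrile, the lower reaction energy belongs to the (methoxycarbonyl)methyl member.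

How often such an estimate holds was counted on some computed cases of the class; for further cases it may hold less often.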